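Two new bonds have to be made when `Fc1cc(F)cc([C:4]#[N+:9][S-:6])c1` meets `CC(C)(C)[C:2]#[CH:7]`: one from C4 and one from S6, each to a carbon of the triple bond C2-C7. The sulfur compound has the chain C4-N9-S6, which runs from a carbon bearing the difluorophenyl ring, through a nitrogen with a formal positive charge, to a terminal sulfur with a formal negative charge. The other molecule is a terminal alkyne: C2 carries the tert-butyl group and C7 carries a hydrogen. Both paths make a carbon-carbon bond at C4 and a carbon-sulfur bond at S6, and they differ in the partner. The name of each path says where the substituted carbon C2 ends up.

In the substituted carbon at sulfur path, C4-C7 forms and S6-C2 forms, as in `Fc1cc(F)cc([C:4]#[N+:9][S-:6])c1.CC(C)(C)[C:2]#[CH:7]>>CC(C)(C)[c:2]1[s:6][n:9][c:4](-c2cc(F)cc(F)c2)[cH:7]1`. The product, `CC(C)(C)[c:2]1[cH:7][c:4](-c2cc(F)cc(F)c2)[n:9][s:6]1`, has the tert-butyl group on the ring carbon bonded to sulfur and the hydrogen on the ring carbon between C2 and C4. In the substituted carbon at carbon path, C4-C2 forms and S6-C7 forms, as in `Fc1cc(F)cc([C:4]#[N+:9][S-:6])c1.CC(C)(C)[C:2]#[CH:7]>>CC(C)(C)[c:2]1[c:4](-c2cc(F)cc(F)c2)[n:9][s:6][cH:7]1`. Its product, `CC(C)(C)[c:2]1[cH:7][s:6][n:9][c:4]1-c1cc(F)cc(F)c1`, has the tert-butyl group on the ring carbon bonded to C4 and the hydrogen on the ring carbon bonded to sulfur. C2 and C4, each carrying a group, are neighbours in that ring. Both products are isomers with a five-membered ring of sulfur, nitrogen and three carbons, and in both the sulfur and the nitrogen stay bonded to each other. The old bonds are common ground: C4-N9 and C2-C7, triple as drawn in the starting molecules, become bonds of the ring, and nothing breaks outright. The two paths differ in one thing alone: which carbon of the triple bond goes to which end of the chain.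

For what comes next, by bond order is meant the Wiberg bond order in the IAO basis, by charge the IAO charge, at B3LYP-D3(BJ)/def2-SVP. How far has each new bond come at each transition state? How high is each barrier, and what distinguishes the two transition states?

Start with the new bonds. Take the pairing of C4 with C7 and of S6 with C2: C4-C7 stands at 20% of its change in bond order at the transition state of the substituted carbon at sulfur path, and S6-C2 stands at 15% of its change in bond order. Now the pairing of C4 with C2 and of S6 with C7: C4-C2 stands at 18% of its change in bond order at the transition state of the substituted carbon at carbon path, and S6-C7 stands at 22% of its change in bond order. At the transition state of the substituted carbon at carbon path, S6-C7 and C4-C2 are about equally far along. As for position along the path, the transition state is early in both paths.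

Next come the energies. Both paths start from the same two molecules. Energies are given in electronic energy at ωB97M-V/def2-TZVP//B3LYP-D3(BJ)/def2-SVP in the gas phase, unless something else is named, and a barrier is counted from the separated molecules. How high are the two barriers? Side by side, from the substituted carbon at sulfur path to the substituted carbon at carbon path the barrier in electronic energy above the separated molecules at ωB97M-V/def2-TZVP//B3LYP-D3(BJ)/def2-SVP in the gas phase goes up by 4.5 kcal/mol, from 10.6 kcal/mol to 15.1 kcal/mol. The substituted carbon at sulfur path is favoured over the substituted carbon at carbon path, of the paths computed. Beside these stands a second pair of barriers: the barrier in electronic energy above the separated molecules at B3LYP-D3(BJ)/def2-SVP in the gas phase on the substituted carbon at sulfur path, 6.0 kcal/mol, is lower than that on the substituted carbon at carbon path, 11.9 kcal/mol. And the two products? The reaction energy in electronic energy between the separate, relaxed molecules of the two sides at ωB97M-V/def2-TZVP//B3LYP-D3(BJ)/def2-SVP in the gas phase on the substituted carbon at sulfur path, -88.9 kcal/mol, is lower than that on the substituted carbon at carbon path, -83.3 kcal/mol.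

Where does the charge sit at the two transition states? Start at C4, the carbon of the chain that takes a new carbon-carbon bond on both paths. The charge on C4 at the transition state of the substituted carbon at sulfur path, 0.12 e, is more positive than that at the transition state of the substituted carbon at carbon path, 0.08 e. Then come the two carbons of the old triple bond. They carry a charge of -0.27 e on C7 at the transition state of the substituted carbon at sulfur path and a charge of 0.00 e on C2. The same two atoms at the other transition state show a charge of -0.23 e on C7 at the transition state of the substituted carbon at carbon path and a charge of -0.08 e on C2. Sulfur remains. The charge on S6 at the transition state of the substituted carbon at carbon path, 0.09 e, is more positive than that at the transition state of the substituted carbon at sulfur path, 0.01 e. Does the charge on S6 at the transition state go along with the barrier here?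

In this pair the lower barrier in electronic energy above the separated molecules at ωB97M-V/def2-TZVP//B3LYP-D3(BJ)/def2-SVP in the gas phase goes with the less positive charge on S6 at the transition state.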